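In `C[n:5]1[n:1][n:9][c:7](-c2ccc(-c3ccccc3)o2)[n:6]1>>C[N-:5][N+:6]#[C:7]c1ccc(-c2ccccc2)o1.[N:1]#[N:9]`, two bonds have to break, C7-N9 and N5-N1, and the product side shows no bond between atoms that were unconnected on the reactant side. As drawn, from left to right, this step is a loss of dinitrogen from a 2-substituted tetrazole to a nitrile imine. The reactant, `C[n:5]1[n:1][n:9][c:7](-c2ccc(-c3ccccc3)o2)[n:6]1`, is a single molecule, drawn without formal charges and built on a five-membered ring of four nitrogen atoms and one carbon atom. C7-N9 is the bond from the ring's one carbon to a ring nitrogen, and N5-N1 is a nitrogen-nitrogen bond of the same ring; with both gone, the ring is open. The stretch of ring lying between these two bonds is the pair N1 and N9, and this pair becomes `[N:1]#[N:9]`, in which N1-N9 is drawn as a triple bond. The other three ring atoms, N5, N6 and C7, make up the open chain of `C[N-:5][N+:6]#[C:7]c1ccc(-c2ccccc2)o1`. In that chain C7-N6 is drawn as a triple bond, N6 carries a formal positive charge and N5 a formal negative charge, so the molecule is neutral overall. A methyl group stands on N5, one end of the breaking N5-N1 bond. C7, one end of the breaking C7-N9 bond, carries a furan ring through a carbon next to the furan oxygen, and the furan carbon on the other side of that oxygen bears a phenyl group. The class is one in which one molecule becomes two; both reaction energies are taken between the separate, relaxed molecules of the two sides, the reactant side's energy being taken off the product side's; the geometries, the harmonic frequencies and the energies all come from one level, B3LYP-D3(BJ)/def2-SVP in the gas phase. The correction of this step is -5.2 kcal/mol: its reaction energy is 24.1 kcal/mol in electronic energy and 18.9 kcal/mol with zero-point energy. Every vibration keeps some energy even at absolute zero, its zero-point energy; one molecule ends as two, so some vibrations have turned into free motion, and the product side holds less zero-point energy. Leaving the class aside and counting all 8,144 computed steps in which one molecule becomes two, none larger than 24 non-hydrogen atoms, the correction has a median of -3.8 kcal/mol, and four in five lie between -5.0 kcal/mol and -2.4 kcal/mol; so a step of no known class is estimated by its electronic reaction energy less 3.8 kcal/mol, with 1.4 kcal/mol as the margin. -5.2 kcal/mol is the median correction of 274 counted steps of this one class; four in five of them lie from -5.4 kcal/mol to -4.8 kcal/mol; this step lies inside that range. The reaction energy with zero-point energy of a further step of this class is estimated by its electronic reaction energy less 5.2 kcal/mol, the margin being 0.4 kcal/mol, as far as that range reaches from the median; a margin here is on the correction alone, not on the reaction energy's own accuracy. The coarser rule, worked on this step, gives 20.3 kcal/mol where the calculation has 18.9 kcal/mol: 1.4 kcal/mol apart, inside the coarser rule's margin of 1.4 kcal/mol. The class's rule on this step: 24.1 kcal/mol less 5.2 kcal/mol gives 18.9 kcal/mol, which is the computed value to the tenth; of the two the class's rule lands nearer.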